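Which bonds change in `C/[CH:8]=[CH:2]/[CH:1]=[CH:9]\[C:3](C1CCC1)=[C:5]=O>>C[C@H:8]1[CH:2]=[CH:1][CH:9]=[C:3](C2CCC2)[C:5]1=O`, and what barrier does this step carry?

The step drawn here, read from left to right, is a six-electron ring closure of a dienylketene to a cyclohexa-2,4-dienone.

The one bond to be made is C5-C8, and the drawn structures show a bond to break nowhere. The reactant `C/[CH:8]=[CH:2]/[CH:1]=[CH:9]\[C:3](=[C:5]=O)C1CCC1` is an open chain. C5 is the central carbon of the ketene unit, double-bonded to the oxygen and to C3, and C3 carries a cyclobutyl group and C9. From C9 the chain runs through C1 and C2 to C8, the other end, which bears a methyl group and one hydrogen. C5-C8 forms between these two ends. C5-C3 drops to a single bond, C3-C9 rises to a double bond, C9-C1 drops to a single bond, C1-C2 rises to a double bond, and C2-C8 drops to a single bond. New in the product `C[C@H:8]1[CH:2]=[CH:1][CH:9]=[C:3](C2CCC2)[C:5]1=O` is a six-membered ring of carbon atoms, in which C5 is now a ketone carbon and C8 a stereocentre bearing methyl, hydrogen, C2 and C5.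

Counted from the reactant at its lowest located minimum: electronic energies, gas phase, geometries from B3LYP-D3(BJ)/def2-SVP throughout. From B3LYP/def2-SVP to B3LYP-D3(BJ)/def2-SVP this step's barrier goes from 11.2 kcal/mol to 8.7 kcal/mol: by -2.5 kcal/mol. For that change the class's median is -2.0 kcal/mol over 115 steps computed alike; eight of ten lie between -3.6 kcal/mol and -1.0 kcal/mol; this step lies inside that span. A next step of this class computed alike: its barrier at B3LYP/def2-SVP plus the class's median, give or take 1.6 kcal/mol, is what to expect at B3LYP-D3(BJ)/def2-SVP: it held in eight of ten or more of these steps. If nothing is added, this step's barrier at B3LYP/def2-SVP is 2.5 kcal/mol off the one at B3LYP-D3(BJ)/def2-SVP; with the median added the sum reads 9.2 kcal/mol and misses by 0.5 kcal/mol: within the allowance. This step is one of the 115 steps counted.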